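Start with the drawing: `O=[N+]([O-])c1cccc(/[CH:9]=[CH:6]/[O:5][CH2:2][CH:1]=[CH2:3])c1` goes to `O=[N+]([O-])c1cccc([C@H:9]([CH2:3][CH:1]=[CH2:2])[CH:6]=[O:5])c1`. In the starting material, C9 carries a benzene ring with a nitro group in the meta position, and C9 is double-bonded to C6. C6 is joined to O5, and O5 holds the allyl chain through C2. At the far end of that chain stands C3, a bare methylene end, double-bonded to C1. In the product, C9 carries four different groups: a hydrogen, the nitrophenyl ring, the allyl chain through C3, and the carbonyl carbon C6.

Reading across the two drawings, C9-C3 forms and O5-C2 breaks. In the same step, C6-O5 rises to a double bond and C2-C1 rises to a double bond, while C9-C6 drops to a single bond and C1-C3 drops to a single bond. As drawn, from left to right, this step is a Claisen-type [3,3]-sigmatropic rearrangement of an allyl vinyl or allyl aryl ether, sulfide or amine.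

The saddle point and the minima on both sides were optimised at B3LYP-D3(BJ)/def2-SVP, and at the saddle point the reacting atoms form a ring of six atoms in a boat shape. Every other level here is a single point on those geometries. A chemist planning this rearrangement wants to ask two things. How high is the barrier at each level? And how far apart do the levels put it?

For the energies, unless something else is named, barriers are counted from the reactant at its lowest located minimum and given in electronic energy, in the gas phase, at B3LYP-D3(BJ)/def2-SVP. The geometry's own level gives a barrier that comes to 29.9 kcal/mol in electronic energy above the reactant at its lowest located minimum at B3LYP-D3(BJ)/def2-SVP in the gas phase. A single point with a second basis set gives a barrier that comes to 28.0 kcal/mol in electronic energy above the reactant at its lowest located minimum at B3LYP-D3(BJ)/def2-TZVP//B3LYP-D3(BJ)/def2-SVP in the gas phase. A single point with a different functional and basis set gives a barrier that comes to 37.9 kcal/mol in electronic energy above the reactant at its lowest located minimum at M06-2X/6-31G(d)//B3LYP-D3(BJ)/def2-SVP in the gas phase.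

Now the far end of the path, where the carbonyl product stands. The geometry's own level gives a reaction energy that comes to -12.8 kcal/mol in electronic energy between the reactant and the product, each at its lowest located minimum at B3LYP-D3(BJ)/def2-SVP in the gas phase. The second basis set gives a reaction energy that comes to -13.0 kcal/mol in electronic energy between the reactant and the product, each at its lowest located minimum at B3LYP-D3(BJ)/def2-TZVP//B3LYP-D3(BJ)/def2-SVP in the gas phase. The different functional and basis set give a reaction energy that comes to -12.9 kcal/mol in electronic energy between the reactant and the product, each at its lowest located minimum at M06-2X/6-31G(d)//B3LYP-D3(BJ)/def2-SVP in the gas phase.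

That leaves the distance between the barriers, measured from the geometry's own level. From B3LYP-D3(BJ)/def2-SVP to B3LYP-D3(BJ)/def2-TZVP//B3LYP-D3(BJ)/def2-SVP the barrier, counted from the reactant at its lowest located minimum, falls by 1.9 kcal/mol; both barriers are in electronic energy in the gas phase. From B3LYP-D3(BJ)/def2-SVP to M06-2X/6-31G(d)//B3LYP-D3(BJ)/def2-SVP the barrier, counted from the reactant at its lowest located minimum, rises by 8.0 kcal/mol; both barriers are in electronic energy in the gas phase.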